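`C[C@@H]1[C@@H](C)[C@H:7]2[CH:1]=[CH:2][C@@H:6]1[C:8](=O)[O:9]2>>O=[C:8]=[O:9].C[C@@H]1[C@@H](C)[CH:7]=[CH:1][CH:2]=[CH:6]1`

`CS[C@H]1[C@H](C)[C@@H:7]2[CH:1]=[CH:2][C@H:6]1[C:8](=O)[O:9]2>>O=[C:8]=[O:9].CS[C@H]1[C@H](C)[CH:7]=[CH:1][CH:2]=[CH:6]1`

The two reactions shown share their class: either one, taken from left to right as drawn, is a retro-Diels-Alder loss of carbon dioxide from the bicyclic adduct of a 2-pyrone and an alkene.

In the methyl member and the methylthio member alike, the left-hand side is one bicyclic adduct with the bridgehead atoms C6 and C7. Three two-atom bridges link these atoms: C2-C1, drawn as a double bond, with C2 on C6 and C1 on C7; O9-C8, an ester unit, with C8 on C6 and O9 on C7; and a pair of saturated ring carbons. The saturated carbon bonded to C7 bears a methyl group in both members. Each right-hand side consists of two molecules: carbon dioxide and a six-membered ring with two carbon-carbon double bonds. Between the two sides, C6-C8 breaks and C7-O9 breaks, and O9-C8 rises to a double bond in carbon dioxide. In the ring, C6-C2 rises to a double bond, C1-C7 rises to a double bond, and C2-C1 drops to a single bond. The one group that differs stands on the saturated carbon bonded to C6: a methyl group in the methyl member, a methylthio group in the methylthio member. On each side, this carbon is next to C6, and the group itself is attached to no atom whose bonds change.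

What is compared throughout is the electronic reaction energy at B3LYP-D3(BJ)/def2-SVP; lower means more negative or less positive, and a lower member is named only where the two differ by more than 1.0 kcal/mol; in the solvent model no structure is relaxed again: reactants and products stand as optimised in the gas phase; both reaction energies are defined alike: the difference between the separate, relaxed molecules of the two sides, with the left-hand side subtracted.

In the gas phase, -2.0 kcal/mol is computed as the reaction energy of the methyl member, -4.9 kcal/mol as that of the methylthio member; the methylthio member's reaction energy is the lower of the two, by 2.9 kcal/mol.

In a conductor-like polarizable continuum model of toluene the reaction energy of the methyl member is 0.0 kcal/mol and that of the methylthio member -3.2 kcal/mol; the difference comes to 3.2 kcal/mol, and the lower value belongs to the methylthio member.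

Subtracting the methyl member's reaction energy from the methylthio member's gives the energy of a formal exchange: the methylthio member's reaction forwards, the methyl member's backwards.

From the gas phase to the conductor-like model of toluene, +2.0 kcal/mol is the shift of the methyl member's reaction energy and +1.7 kcal/mol that of the methylthio member's: the difference goes from -2.9 kcal/mol to -3.2 kcal/mol, a change of 0.3 kcal/mol.

From 109 reactions of this class 107 pairs were formed and counted: 0.3 kcal/mol is the median size of a difference's change, 1.9 kcal/mol that of a reaction energy's shift; in eight pairs out of ten the change is 0.5 kcal/mol or less; for the 50 pairs that can be ranked in the gas phase, the ranking in the conductor-like model of toluene is the same in 45, reversed in none and too close to call in 5; the pairs counted for the class include this pair.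

For one more pair from the class, take the difference as it stands in the gas phase and use that value in the conductor-like model of toluene: eight pairs out of ten stay within 0.5 kcal/mol; in 45 of the 50 ranked pairs the lower member stays the same; a difference changes by 0.3 kcal/mol in the median, a reaction energy on its own shifts by 1.9 kcal/mol: at least twice as much; what is measured is the change of medium, not the error of the continuum model.

This pair's own difference changes by 0.3 kcal/mol between the two settings, within the rule's 0.5 kcal/mol; in the gas phase as in the conductor-like model of toluene, the lower reaction energy belongs to the methylthio member.

How often such an estimate holds was counted on some computed cases of the class; for further cases it may hold less often.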